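`C[c:10]1[n:8][n:4][cH:1][n:6][n:2]1.O=C/[CH:11]=[CH:3]/C(F)(F)F`

On C10 of the ring `C[c:10]1[n:8][n:4][cH:1][n:6][n:2]1` sits a methyl group, on C1 a hydrogen. C10 stands between N2 and N8, C1 between N4 and N6, and the two carbons lie opposite each other in the six-membered ring. In `O=C/[CH:11]=[CH:3]/C(F)(F)F` the double bond C11-C3 carries an aldehyde group on C11 and a trifluoromethyl group on C3.

Which bonds must change? Two bonds form, C10-C3 and C1-C11, and C3-C11 drops to a single bond. The product `C[C@:10]12[N:2]=[N:6][C@H:1]([N:4]=[N:8]1)[C@@H:11](C=O)[C@@H:3]2C(F)(F)F` is bicyclic, and in it N2-N6 and N8-N4 are drawn as double bonds.

How high should the barrier be? The forecaster reasoned that the ring and the alkene would both be poor in electrons. It expected their orbitals to match poorly and the barrier to stand well above that of the same ring with an electron-rich alkene.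

Which new bond should lead? The forecaster reasoned that C11 would carry more electron density than C3 and that C1 would be the more electrophilic ring carbon. It expected C1-C11 to run ahead of C10-C3, with the methyl group on C10 meeting the trifluoromethyl group on C3.

What form should the path take? The forecaster pictured a cycloaddition in one event, with the ring as the four-atom diene through C1 and C10. It assumed that neither partner would be strongly polarized toward a zwitterion. It expected a transition state midway between reactant and product, and the path should descend in a single stage without a pause.

The calculation now takes over from the structures. Barriers are counted from the complex of the two partners; unless something else is named they are given in electronic energy, in the gas phase, at B3LYP-D3(BJ)/def2-SVP. Throughout, the charges are IAO charges and the bond orders are of Wiberg's kind, in the IAO basis.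

What do the two forming bonds look like on the climb? In the calculation, 27% into the stretch of the path in which the bonds change, the electronic energy at B3LYP-D3(BJ)/def2-SVP in the gas phase stands at 15.6 kcal/mol above the complex of the two partners; C10-C3 is 2.47 Å long (bond order 0.12), C1-C11 is 2.40 Å long (0.12).

Where is the top of the climb, and how high does it stand? The transition state comes at 56% of the stretch of the path in which the bonds change. The optimised saddle point has a barrier in electronic energy above the complex of the two partners at B3LYP-D3(BJ)/def2-SVP in the gas phase that comes to 21.3 kcal/mol. Beside it stands a barrier in electronic energy above the complex of the two partners at ωB97M-V/def2-TZVP//B3LYP-D3(BJ)/def2-SVP in the gas phase that comes to 23.3 kcal/mol. On the height, the blind forecast of 24.0 kcal/mol for the barrier in electronic energy above the complex of the two partners at B3LYP-D3(BJ)/def2-SVP in the gas phase was 2.7 kcal/mol too high. The blind forecast that the transition state would be central holds: judged by how far the bond changes have come, the transition state is central.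

Do the two new bonds change in step or one after the other? C1-C11 and C10-C3 are about equally far along at the transition state. Over the whole stretch, C1-C11 is half changed at 61% of the stretch of the path in which the bonds change, and C10-C3 is half changed at 62% of that stretch. The blind forecast that C1-C11 would change before C10-C3 along the path stays open: the calculation does not settle it.

And how long are the two new bonds at the product end of the stretch? Along the computed path, 99% into the stretch of the path in which the bonds change, the electronic energy at B3LYP-D3(BJ)/def2-SVP in the gas phase stands at 2.5 kcal/mol below the complex of the two partners; C10-C3 is 1.71 Å long (bond order 0.86), C1-C11 is 1.62 Å long (0.88). As for the form of the path, the blind forecast that the path would run in one stage holds: the path has a single stage.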